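`COC(OC)/[CH:3]=[CH:6]/[CH2:2][SiH2:5]C>>COC(OC)[C@@H:3]([CH:6]=[CH2:2])[SiH2:5]C`

`C[SiH2:5][CH2:2]/[CH:6]=[CH:3]/c1ccc(F)cc1>>C[SiH2:5][C@H:3](c1ccc(F)cc1)[CH:6]=[CH2:2]`

One class holds both reactions shown: taken from left to right as drawn, either one is a 1,3-silyl shift of an allylsilane.

Both the dimethoxymethyl member and the 4-fluorophenyl member are built on the same three-carbon chain, C2, C6 and C3, and the same silicon atom, Si5, which carries a methyl group and two hydrogens. On the left-hand side of each reaction, Si5 is bonded to C2, a methylene carbon, and C6 and C3 are joined by a double bond. On the right-hand side, Si5 is bonded to C3, and C2 and C6 make up a terminal vinyl group. In both reactions, Si5-C3 forms and Si5-C2 breaks, while C2-C6 rises to a double bond and C6-C3 drops to a single bond. The one group that is changed is the substituent on C3: a dimethoxymethyl group in the dimethoxymethyl member, a 4-fluorophenyl group in the 4-fluorophenyl member. On both sides of each reaction it sits directly on C3, an atom whose bonds change. In the dimethoxymethyl member, C3 is bonded to a carbon bearing two methoxy groups. In the 4-fluorophenyl member, C3 is bonded to a ring carbon, and the fluorine stands on the ring carbon opposite it.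

Which member has the lower, that is the more negative, reaction energy is said only for differences above 1.0 kcal/mol; what is compared throughout is the electronic reaction energy at B3LYP-D3(BJ)/def2-SVP; the four numbers rest on the structures optimised in the gas phase; one definition serves both members: right-hand side less left-hand side, taken between the reactant and the product, each at its lowest located minimum.

For the reaction energy in the gas phase the calculation returns 0.2 kcal/mol for the dimethoxymethyl member and 6.2 kcal/mol for the 4-fluorophenyl member, so that the dimethoxymethyl member lies 6.0 kcal/mol lower.

In a conductor-like polarizable continuum model of toluene, 0.1 kcal/mol is computed as the reaction energy of the dimethoxymethyl member, 6.1 kcal/mol as that of the 4-fluorophenyl member: a difference of 6.0 kcal/mol, and the dimethoxymethyl member lies lower.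

The difference, the 4-fluorophenyl member's reaction energy less the dimethoxymethyl member's, is what a formal exchange would cost or give: the 4-fluorophenyl member's reaction forwards together with the dimethoxymethyl member's backwards.

On going from the gas phase to the conductor-like model of toluene the reaction energy of the dimethoxymethyl member shifts by -0.1 kcal/mol, the one of the 4-fluorophenyl member by -0.1 kcal/mol: the difference stays at +6.0 kcal/mol, the same to the tenth.

In this class, where 241 pairs of 183 reactions are counted, by size, reaction energies shift by 0.1 kcal/mol in the median and differences change by 0.1 kcal/mol; eight in ten differences change by no more than 0.3 kcal/mol; for the 133 pairs that can be ranked in the gas phase, the ranking in the conductor-like model of toluene is the same in 127, reversed in none and too close to call in 6; this pair is part of that count.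

If the pair is a new one of this class, the difference in the gas phase is kept as the estimate in the conductor-like model of toluene, with 0.3 kcal/mol either way covering eight cases out of ten; the lower member stays the lower in 127 of 133 pairs that can be ranked; in this class one reaction energy alone shifts no more than a difference changes: 0.1 kcal/mol against 0.1 kcal/mol in the median; what is measured is the change of medium, not the error of the continuum model.

In this pair the difference is the same to the tenth at both settings, within the rule's 0.3 kcal/mol; the dimethoxymethyl member stays the lower member, in the gas phase and in the conductor-like model of toluene.

How often such an estimate holds was counted on some computed cases of the class; for further cases it may hold less often.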